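A: Every bond survives this step, both stereocentres keep their drawn sense, and the start and the end share one drawing.

`[C@@H:6]1([CH2:5][CH2:7][C@H:2]([CH2:1][CH2:3]1)[CH2:8]CC(N1CCCC1)=O)[O:4]c1ccccc1`

B: The moving part is the ring itself, C2-C7-C5-C6-C3-C1. C1 and C7 flank C2, while C3 and C5 flank C6, across the ring. What happens here is a cyclohexane ring passing out of its chair.

A: And the groups outside the ring? I see a chain at C2 and a phenyl ring beyond O4.

B: The chain starts at C8 and passes through a further methylene to the amide carbonyl, whose nitrogen closes a pyrrolidine ring. O4 bridges C6 and the phenyl ring. OrbMol v2 (a neural network potential) produced the structures and energies.

A: Which chair is the start?

B: The chair is the one in which C8 on C2 is equatorial and O4 on C6 is axial. Whether this chair is the lower of the two was not computed.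

A: A forecaster saw this drawing and this motion. What was its thinking?

B: The forecaster began from plain cyclohexane, reasoning that C2 and C6 lay on opposite positions and could not touch, so each group acted only through its own local strain. It took C8 as comfortable at the start and able to stay pseudo-equatorial in the twist-boat, with a small penalty or none from eclipsing and contacts across the ring. It judged the burden of the axial O4 modest, for oxygen is small and carries no hydrogen, and the phenyl could turn away from the ring. Leaving the chair relieved some of that strain, which slightly favoured both the transition region and the end point, and flattening near C6 opened the angles around the oxygen-bearing carbon. The flexible chain and phenyl stood to lose a little folded dispersion contact, which offset part of that gain. These effects nearly cancelled and the ring cost dominated, yet the forecaster leaned toward numbers a little below those of the parent ring, on the mistaken premise that the start was not the best chair; by the usual A values it is the better of the two, with the bulkier group equatorial.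

A: Now the calculation. Where does the ring go?

B: The ring starts as a chair and finishes as a twist-boat. The step stops before the inverted chair, which was not computed.

A: How deep is the pucker along the way?

B: At the transition state the ring's puckering amplitude comes to 0.58 Å; it is 0.57 Å in the chair and 0.76 Å in the twist-boat.

A: And the energies?

B: The scale is gas-phase electronic energy, from the starting form, except where stated. The ring crosses a barrier of 11.2 kcal/mol in electronic energy. One starting conformer stands behind the barrier. The same crossing costs a barrier of 11.3 kcal/mol in free energy at 298 K, Grimme's treatment of low modes.

A: What about the end of the step?

B: Counted from the start, the final form is 7.2 kcal/mol higher in electronic energy. The free energy of the step at 298 K comes to 7.0 kcal/mol. That leaves 4.0 kcal/mol in electronic energy for the reverse step.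

A: What stands behind these numbers?

B: The potential imitates ωB97M-V/def2-TZVPD.

A: And how did the forecast fare against these numbers?

B: The guess for the barrier in electronic energy, 10.2 kcal/mol, ended up 1.0 kcal/mol too low. On end minus start in electronic energy the forecaster gave 5.2 kcal/mol, which is 2.0 kcal/mol too low.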